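`[CH:6]#[N+:7][O-:5].CO/[CH:3]=[CH:9]/C=O`

Two bonds have to be made, C6-C9 and O5-C3, in `[CH:6]#[N+:7][O-:5].CO/[CH:3]=[CH:9]/C=O>>CO[C@H:3]1[O:5][N:7]=[CH:6][C@@H:9]1C=O`. As drawn, from left to right, this step is a 1,3-dipolar cycloaddition of a nitrile oxide to an alkene. The nitrile oxide `[CH:6]#[N+:7][O-:5]` is a chain of three heavy atoms, C6, N7 and O5. C6 carries one hydrogen and a triple bond to N7. N7 carries the formal positive charge and O5 the formal negative charge, and O5 has N7 as its one bonded neighbour. The two ends of this chain are C6 and O5, and these are the atoms that take up the new bonds.

The alkene `CO/[CH:3]=[CH:9]/C=O` has one hydrogen on each of its two double-bonded carbons, and beyond that its two ends differ. C3 bears a methoxy group, attached through the oxygen. C9 bears a formyl group, the aldehyde attached through its carbon. As drawn, the two groups stand trans across the C9-C3 double bond. The labels give the pairing: the nitrile oxide carbon C6 goes to C9, the carbon with the formyl group, and the nitrile oxide oxygen O5 goes to C3, the carbon with the methoxy group.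

No bond is drawn as breaking. C6-N7 drops to a double bond and C9-C3 drops to a single bond. At the saddle point the reacting atoms form a ring of five atoms, and the carbonyl of the formyl group is s-trans to the reacting C9-C3 double bond.

The product holds a new five-membered ring, and the formal charges on N7 and O5 are gone. C3 now bears two oxygens, the methoxy oxygen and O5, along with its hydrogen, and C9 bears the formyl group, its hydrogen and C6. Both C3 and C9 are stereocentres, with the configurations as drawn.

Geometries from B3LYP-D3(BJ)/def2-SVP; on them electronic energies in the gas phase, barriers from the separated molecules. This step's barrier reads 10.0 kcal/mol at B3LYP-D3(BJ)/def2-SVP and 11.8 kcal/mol at B3LYP-D3(BJ)/def2-TZVP, a move by +1.8 kcal/mol. In its class, 1,453 steps computed alike, the same change comes to +2.9 kcal/mol in the median and to between +2.1 kcal/mol and +4.0 kcal/mol in eight of ten: this step lies under the lower end of that span. The barrier at B3LYP-D3(BJ)/def2-SVP with the class's median added came within 1.1 kcal/mol of the barrier at B3LYP-D3(BJ)/def2-TZVP in eight of ten or more of these steps: allow for as much on a next step of the class. This step's own sum, 12.9 kcal/mol, misses its barrier at B3LYP-D3(BJ)/def2-TZVP by 1.1 kcal/mol: within the allowance.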